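How high is the barrier for this carboxylate and bromoethane, and how long are the two changing bonds at the transition state?

Let us begin with what the forecaster had: the drawn structures and the bonds that change, and no calculated number. The step is `CCc1ccc(-c2nc3c(c(C)nn3-c3ccccc3)c(-c3ccccc3[C:3](=O)[O-:6])c2C#N)cc1.C[CH2:2][Br:7]>>CCc1ccc(-c2nc3c(c(C)nn3-c3ccccc3)c(-c3ccccc3[C:3](=O)[O:6][CH2:2]C)c2C#N)cc1.[Br-:7]`.

The substrate carries its negative charge on the carboxylate group, with O6 bonded to C3. That group sits on a benzene ring, and the ring is joined to a fused ring system bearing a cyano group. In bromoethane, C2 carries Br7. In the product, O6 is bonded to C2 in an ester, and Br7 is a bromide ion. So O6-C2 forms and C2-Br7 breaks. The step drawn here, read from left to right, is a displacement of halide from an alkyl halide by a carboxylate.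

The forecaster pictured O6 attacking C2 from the back, with bromide leaving on the opposite side. It reasoned that a carboxylate shares its charge over two oxygens and should be a modest nucleophile. It thought the electron-poor neighbouring ring would soften that nucleophile further. The forecaster expected the methyl group on C2 to add to the climb. It assumed that the partners would have collected their electrostatic attraction beforehand, so the barrier should be the intrinsic climb from there. It expected ordering at the transition state to add only a small penalty. The forecaster judged bromide a good leaving group and reasoned that the ester side should lie below the carboxylate side. It expected C2-Br7 to be clearly stretched and O6-C2 to be long at the transition state.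

Now to the calculation. The level is a learned one: OrbMol v2, a neural network potential that copies ωB97M-V/def2-TZVPD; only one starting conformer was followed. For all that comes next, unless something else is named, barriers are counted from the complex of the two partners and given in free energy (low modes after Grimme, 1 atm), in the gas phase, from OrbMol v2. By bond order is meant the Wiberg bond order from GFN2-xTB, by charge the GFN2-xTB charge, on the potential's geometries.

The step has a barrier that comes to 19.8 kcal/mol. The blind forecast of 19.0 kcal/mol for the barrier turned out 0.8 kcal/mol too low, which counts as a hit.

Next, the shape of the saddle point. The three reacting atoms show an angle O6-C2-Br7 of 166° at the transition state. The two changing bonds carry a bond order of 0.33 for O6-C2 at the transition state and a bond order of 0.51 for C2-Br7. Inside the carboxylate group there is a bond order of 1.37 for C3-O6. As for the two partners, the substrate has given up charge at the transition state, and the bromoethane has taken up charge at the transition state.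

Now the distances, taking the breaking bond for a start. Bromoethane has a C2-Br7 distance of 1.97 Å at the reactant end of the path. The saddle point shows a C2-Br7 distance of 2.49 Å at the transition state. The forecast of 2.36 Å for C2-Br7 turned out 0.13 Å too short, which counts as a hit.

The ester gives the reference for the new bond, with an O6-C2 distance of 1.45 Å at the product end of the path. The saddle point has an O6-C2 distance of 2.01 Å at the transition state. The forecast of 2.00 Å for O6-C2 turned out 0.01 Å too short, which counts as a hit.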